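`C=CC[N+:2](=[CH2:8])[O-:7].NC(=O)[CH:1]=[CH2:6]`

Start with the ring, you at the back as well. Five atoms carry everything that happens here: C8, N2 and O7 from one molecule, C1 and C6 from the other. At the transition state these reacting atoms form a ring of five, and the calculation treats the exo arrangement, with the amide carbonyl group s-trans to the C1-C6 double bond.

Who brings what? The three-atom unit belongs to `C=CC[N+:2](=[CH2:8])[O-:7]`. Read it as drawn: N2 bears a formal positive charge and an allyl group, it is doubly bonded to the methylene carbon C8, and it is singly bonded to O7, which bears the formal negative charge. The two-atom unit belongs to `NC(=O)[CH:1]=[CH2:6]`, where C1 carries the amide group and C6 is the methylene end of the double bond.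

Now look at the product, `C=CC[N:2]1[CH2:8][C@H:1](C(N)=O)[CH2:6][O:7]1`. Two bonds form. C8-C1 forms between the two carbons, and O7-C6 forms between the oxygen and the methylene end. Inside the partners, C8-N2 drops to a single bond and C1-C6 drops to a single bond. The formal charges on N2 and O7 are gone, and C1 has become a stereocentre that still holds the amide group. The allyl group on N2 takes no part.

What is open, then? You cannot read three things off the drawings. Do the two new bonds change together or one after the other? Where on the path does the transition state lie? And how high is the top?

Before any number, two conventions. For the energies, what follows is electronic energy at B3LYP-D3(BJ)/def2-SVP in the gas phase wherever nothing else is named, with each barrier counted from the complex of the two partners. For the bonds, the bond orders are of Wiberg's kind, in the IAO basis.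

Now walk the path from the reactant end, and keep your eyes on the two gaps, carbon to carbon and oxygen to carbon. How wide are they at a point on the climb? In the calculation, 25% into the stretch of the path in which the bonds change, the electronic energy at B3LYP-D3(BJ)/def2-SVP in the gas phase stands at 10.7 kcal/mol above the complex of the two partners; C8-C1 is 2.58 Å long (bond order 0.11), O7-C6 is 2.33 Å long (0.14).

Where is the top from here? On this path the transition state lies at 53% of the stretch of the path in which the bonds change. How high is it? The saddle point stands on a barrier in electronic energy above the complex of the two partners at B3LYP-D3(BJ)/def2-SVP in the gas phase that comes to 16.1 kcal/mol. A second energy on the same geometry yields a barrier in electronic energy above the complex of the two partners at ωB97M-V/def2-TZVP//B3LYP-D3(BJ)/def2-SVP in the gas phase that comes to 16.7 kcal/mol.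

Now the question of order, which you asked of the drawings and got no reply. Followed bond by bond, along the path O7-C6 and C8-C1 change together.

What remains is the product end. Look at the same two contacts again, now as ring bonds of the five-membered heterocycle, and at where the energy stands relative to the starting complex. Close to the end of the stretch, 99% into the stretch of the path in which the bonds change, the electronic energy at B3LYP-D3(BJ)/def2-SVP in the gas phase stands at 14.3 kcal/mol below the complex of the two partners; C8-C1 is 1.63 Å long (bond order 0.92), O7-C6 is 1.51 Å long (0.91).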